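Bonds to account for in `Fc1c(F)c(F)c([C:7]2([C:4](=[O:3])[N-:1][Br:6])CCC2)c(F)c1F>>Fc1c(F)c(F)c([C:7]2([N:1]=[C:4]=[O:3])CCC2)c(F)c1F.[Br-:6]`: C7-N1 forms, C7-C4 breaks and N1-Br6 breaks. The step drawn here, read from left to right, is a Hofmann rearrangement of an N-haloamide anion to an isocyanate and a halide ion.

What is on the drawing: the reactant has a four-membered carbon ring. C7 belongs to it and also carries a phenyl ring with five fluorine atoms, plus the carbonyl carbon C4. N1 sits between C4 and Br6 and holds the formal negative charge. In the product, C7 is bonded to N1, C4 is double-bonded to both N1 and O3, and Br6 is a free bromide ion. C4-N1 therefore rises to a double bond.

Open questions: do the three bonds change along one path with no intermediate? Which of them moves off ahead of the others? Where does the negative charge go?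

On to the saddle point. The optimised structure has 2.21 Å for C7-N1 and 1.88 Å for C7-C4 and 2.54 Å for N1-Br6 at the transition state. Set beside that, the path begins with a C7-C4 distance of 1.56 Å at the reactant end of the path and an N1-Br6 distance of 1.95 Å. At its other end comes a C7-N1 distance of 1.44 Å at the product end of the path.

How far has each bond come? By bond order is meant the Wiberg bond order in the IAO basis, by charge the IAO charge, at B3LYP-D3(BJ)/ma-def2-SVP (with p functions on hydrogen). For the forming bond, C7-N1 has covered 22% of the way to its product bond order at the transition state. Of the breaking bonds, C7-C4 has covered 51% of the way to its product bond order, and N1-Br6 has covered 64% of the way to its product bond order. On average the three forming and breaking bonds stand at 46% of their change in bond order. Around C4, the same structure has a C4-N1 bond order of 1.81 and an O3-C4 bond order of 1.63.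

Now the sequence. Along the path C7-C4 changes before C7-N1, and along the path N1-Br6 changes before C7-N1. Note also a synchronicity of 0.74 at the transition state. As for the overall shape, the path runs in one stage, and the saddle point is central.

Back to the charge. On the leaving atom it moves from -0.09 e on Br6 at the reactant end of the path to -0.67 e on Br6 at the transition state. On the atom it leaves, it moves from -0.58 e on N1 at the reactant end of the path to -0.38 e on N1 at the transition state.

How high is the pass? Here the level is ωB97M-V/def2-TZVP//B3LYP-D3(BJ)/ma-def2-SVP (with p functions on hydrogen) in a conductor-like polarizable continuum model of water, energies are told in free energy (low modes after Grimme, 1 atm) and a barrier is measured from the reactant at its lowest located minimum, save where something else is named; the geometries were optimised in that medium too. The climb comes out as a 21.3 kcal/mol barrier at ωB97M-V/def2-TZVP//B3LYP-D3(BJ)/ma-def2-SVP (with p functions on hydrogen) in a conductor-like polarizable continuum model of water, in free energy (low modes after Grimme, 1 atm), above the reactant at its lowest located minimum.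

Where does the step end? The calculation places it at a reaction energy of -44.5 kcal/mol at ωB97M-V/def2-TZVP//B3LYP-D3(BJ)/ma-def2-SVP (with p functions on hydrogen) in a conductor-like polarizable continuum model of water, in free energy (low modes after Grimme, 1 atm), between the separate, relaxed molecules of the two sides.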